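How far along its path does the saddle point of this step lie, how does that go with the reaction energy, inside its class and from class to class, and does this step go with its class?

In `C[C:1]#[N+:6][CH-:7][C:4](Oc1ccccc1)=[CH2:9]>>C[C:1]1=[N:6][CH:7]=[C:4](Oc2ccccc2)[CH2:9]1`, as drawn, a methyl group sits on C1 and a phenoxy group sits on C4, bound to it through its oxygen atom. C7, next to C4, carries one hydrogen atom. C9 is a methylene end with two hydrogen atoms. N6 carries no group of its own and stands between C1 and C7.

As drawn, from left to right, this step is a 1,5-electrocyclisation of a C-vinyl nitrile ylide.

The reactant `[CH2:9]=[C:4]([CH-:7][N+:6]#[C:1]C)Oc1ccccc1` is an open chain in which C1, N6, C7, C4 and C9 stand in a row, with C1 and C9 at its two ends. C1-N6 is drawn as a triple bond, C7-C4 as a single bond and C4-C9 as a double bond. The reactant has a formal positive charge on N6 and a formal negative charge on C7.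

The product `C[C:1]1=[N:6][CH:7]=[C:4](Oc2ccccc2)[CH2:9]1` is a five-membered ring with one nitrogen atom and no formal charges. One new bond forms, C1-C9, and it joins the two ends of the chain. No bond breaks. C4-C9 drops to a single bond, and C7-C4 rises to a double bond. C1-N6 is drawn as a double bond in the product, one bond order down from the triple bond of the reactant.

No hydrogen atom moves. C7 keeps its one hydrogen atom and C9 keeps its two. The methyl group stays on C1, and the phenoxy group stays on C4. In the product, C9 stands between C1 and C4 as the one ring carbon without a double bond.

The structures give the two ends of the step and the bonds that differ between them. A path was followed from the saddle point down to both of those ends, the reactant on one side and the product on the other. The question now is where on that path the saddle point stands, measured by the forming bond C1-C9.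

How far a bond has come means the share that it has made of its change in Wiberg bond order between the path's two ends; energies are electronic, at B3LYP-D3(BJ)/def2-SVP, in the gas phase, counted from the minimum at the reactant end of the path. The step has a barrier of 12.8 kcal/mol and a reaction energy of -39.3 kcal/mol. At the saddle point C1-C9 measures 2.45 Å (bond order 0.30). There the forming bond has come 25% of its way; in its class, 66 steps computed alike, the median is 25% and eight of ten lie between 24% and 25%: this step lies at the upper edge of that span, within a point of its end. Of these steps the half with a reaction energy of -42.9 kcal/mol or under has its saddle points at a median of 24%, the other half at 25%: within a point of each other: in this class the two halves do not part; this step is of the less downhill half. The 154 classes computed alike, cut in three by their median reaction energies: in the most downhill third (-108.0 kcal/mol to -35.0 kcal/mol) the classes' saddle points lie at a median of 26%, in the middle third at 39%, in the third at the uphill end (-10.0 kcal/mol to +38.3 kcal/mol) at 51%; this step's class, at -42.9 kcal/mol, is of the first third; for related steps textbooks know this direction, the more downhill the earlier the saddle point, as the Hammond postulate. On a next step of this step's class allow for one point to either side of the class's median: eight of ten or more of its steps lie within that. B3LYP-D3(BJ)/def2-SVP puts this step's reaction energy too high: on the same geometries ωB97M-V/def2-TZVP gives -47.2 kcal/mol. At ωB97M-V/def2-TZVP the median reaction energy for this step's class would be about -51 kcal/mol in place of -42.9 kcal/mol.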